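The bonds that have to be made and broken carry their atom labels in the reaction as drawn: `FC[C:8](CF)=[O+:1][O-:3].COC(=O)CC[OH:2]>>COC(=O)CC[O:2][C:8](CF)(CF)[O:1][OH:3]`. As drawn, from left to right, this step is an addition of the O-H bond of a single water or alcohol molecule across a carbonyl oxide, computed in the gas phase. On the left stands a carbonyl oxide, `[O-:3][O+:1]=[C:8](CF)CF`, whose carbon C8 bears two fluoromethyl groups, each a methylene carbon with one fluorine, and a double bond to O1. O1 carries the formal positive charge and is bonded onward to the terminal O3, which carries the formal negative charge. The partner `COC(=O)CC[OH:2]` is a methyl ester with two methylene groups between its carbonyl carbon and the hydroxyl oxygen O2, and O2 holds H2. On the right stands one neutral molecule, `COC(=O)CC[O:2][C:8](CF)(CF)[O:1][OH:3]`, a hydroperoxide. Two bonds are new there: C8-O2 forms, joining the alcohol oxygen to the carbon of the carbonyl oxide, and O3-H2 forms, completing the hydroperoxy group. One bond is gone: O2-H2 breaks, as H2 passes from O2 to O3. C8-O1 drops to a single bond. C8 now carries the two fluoromethyl groups, O2 and O1, and O2 stands as an ether oxygen between the methylene chain and C8. O1 links C8 to O3, and the formal charges on O1 and O3 are gone. Electronic energies in the gas phase are used throughout; the two levels differ in how the energy is computed, not in the structures: the geometries are those of B3LYP-D3(BJ)/def2-SVP; reaction energies are differences between the separate, relaxed molecules of the two sides. This step's reaction energy is -41.8 kcal/mol at B3LYP/def2-SVP and -47.9 kcal/mol at B3LYP-D3(BJ)/def2-SVP: the reaction energy shifts by -6.1 kcal/mol. Among the 124 steps counted for this class, the shift has its median at -4.9 kcal/mol; -6.9 kcal/mol to -2.9 kcal/mol holds eight of ten; not among those counted, this step lies inside that span. For a further step of this class, the reaction energy at B3LYP-D3(BJ)/def2-SVP is estimated as the one at B3LYP/def2-SVP less 4.9 kcal/mol, allowing 2.0 kcal/mol, that span's farthest reach from its median; what the margin covers is the shift's spread among the counted steps, not the error of either level. Worked on this step, -41.8 kcal/mol less 4.9 kcal/mol makes -46.7 kcal/mol, where B3LYP-D3(BJ)/def2-SVP gives -47.9 kcal/mol, a gap of 1.2 kcal/mol, inside the margin; taken over unchanged, the value at B3LYP/def2-SVP would lie 6.1 kcal/mol from the one at B3LYP-D3(BJ)/def2-SVP.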